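Let us begin with what the forecaster has on the board: the drawn reaction and the bonds that change, with no energy and no length from the calculation. The drawing is `C=C[N:8]=[N+:9]=[N-:1].CCC/[CH:2]=[CH:5]/C>>C=C[N:8]1[N:9]=[N:1][C@@H:5](C)[C@@H:2]1CCC`. The step drawn here, read from left to right, is a 1,3-dipolar cycloaddition of an azide to an alkene. Partner A is `C=C[N:8]=[N+:9]=[N-:1]`, which bears N1, N8 and N9, and partner B is `C/[CH:5]=[CH:2]/CCC`, which bears C2 and C5.

Let us read the drawing slowly. N9 stands between N8 and N1, and N1 is the terminal nitrogen. N8 carries the vinyl group. C2 and C5 are joined by the double bond, with the propyl group on C2 and the methyl group on C5. N8-C2 forms and N1-C5 forms, so the product holds a ring of five atoms: N8, N9, N1, C5 and C2. In that ring N8-N9 drops to a single bond, and C2-C5 drops to a single bond too.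

That is all the forecaster can see, so we follow its reasoning from there. The forecaster reasoned that the alkene carries only plain alkyl groups, and that neither direction of orbital donation would get a strong push. It reasoned that the alkene pi bond would have to distort and that the azide would have to bend before bonding could gain traction. The forecaster judged the step to be sluggish and settled on a figure for the barrier above the complex of the two partners. The forecaster mistook N1 for the more nucleophilic end, which in an azide is the substituted nitrogen, here N8, and thought that N1 would bond ahead of N8. It expected the vinyl-bearing N8 to lag. N1-C5 should then be the shorter forming bond at the transition state, with N8-C2 the longer one. The forecaster pictured the alkene as largely intact and the forming bonds as still long next to final single bonds. It concluded that the transition state would be central.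

Now we turn to the calculation, and we start with the overall form of the path. Along the path the bonds change in one stage.

What does the saddle point look like? Let us take the forming bonds one at a time. The optimised structure has N8-C2 at 2.20 Å at the transition state. The forecast of 2.35 Å for N8-C2 was 0.15 Å too long, which counts as a hit. The partner bond on the board is N1-C5 at 2.13 Å. The forecast of 2.15 Å for N1-C5 was 0.02 Å too long, which counts as a hit. For comparison, we write beside them the closed ring, with N8-C2 at 1.47 Å at the product end of the path and N1-C5 at 1.49 Å.

We need a yardstick for the next question. By bond order is meant the Wiberg bond order in the IAO basis, by charge the IAO charge, at B3LYP-D3(BJ)/def2-SVP. How far have the bonds come? The saddle point has N8-C2 with a bond order of 0.29 at the transition state and N1-C5 with a bond order of 0.36. Within the partners we find N8-N9 with a bond order of 1.38, N9-N1 with a bond order of 2.09 and C2-C5 with a bond order of 1.52. N8-C2 has covered 31% of the way to its product bond order, and N1-C5 has covered 37% of the way to its product bond order. We also note a synchronicity of 0.91 at the transition state. The two forming bonds have made 34% of their change in bond order on average at the transition state. The blind forecast that the transition state would be central does not hold: the transition state is early.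

Next we ask what passes between the two molecules. Partner A has taken up 0.12 e of charge at the transition state, and partner B has given up 0.12 e of charge at the transition state. On the orbital side of the board we write the LUMO of partner A at -1.1 eV at B3LYP-D3(BJ)/def2-SVP and the HOMO of partner B at -6.6 eV at B3LYP-D3(BJ)/def2-SVP. The gap from the HOMO of partner A to the LUMO of partner B at B3LYP-D3(BJ)/def2-SVP, 7.3 eV, is larger than the gap from the HOMO of partner B to the LUMO of partner A at B3LYP-D3(BJ)/def2-SVP, 5.5 eV.

We come to the energies, and here the level is ωB97M-V/def2-TZVP//B3LYP-D3(BJ)/def2-SVP in the gas phase, energies are told in enthalpy and a barrier is measured from the complex of the two partners, save where something else is named. Let us split the climb into the cost of reshaping each molecule and what the two then recover from one another. The electronic distortion energy of partner A at B3LYP-D3(BJ)/def2-SVP in the gas phase, 22.1 kcal/mol, is larger than that of partner B, 7.7 kcal/mol. The 22.1 kcal/mol of electronic energy to distort partner A, the 7.7 kcal/mol of electronic energy to distort partner B and the electronic interaction energy of -15.9 kcal/mol between them add up to the barrier of 13.9 kcal/mol in electronic energy above the separated molecules at B3LYP-D3(BJ)/def2-SVP in the gas phase.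

Two more entries finish the board, both back in enthalpy. Between the two ends of the path the calculation places a -26.5 kcal/mol reaction energy between the minima at the two ends of the path, in enthalpy at ωB97M-V/def2-TZVP//B3LYP-D3(BJ)/def2-SVP in the gas phase. The climb itself comes out as a 23.4 kcal/mol barrier above the complex of the two partners, in enthalpy at ωB97M-V/def2-TZVP//B3LYP-D3(BJ)/def2-SVP in the gas phase. The blind forecast of 24.0 kcal/mol for the barrier in enthalpy above the complex of the two partners at ωB97M-V/def2-TZVP//B3LYP-D3(BJ)/def2-SVP in the gas phase was 0.6 kcal/mol too high, which counts as a hit.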